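A: Look at what sits on the reacting atoms in `C/[CH:1]=[CH:9]/[CH2:8][CH2:3]/[CH:2]=[CH:4]/c1ccccc1F>>C[C@@H:1]([CH:9]=[CH2:8])[C@H:4](c1ccccc1F)[CH:2]=[CH2:3]`: a methyl group on C1, an ortho-fluorophenyl group on C4, and only hydrogens on C8 and C3.

B: Which bonds change?

A: C1-C4 forms and C8-C3 breaks. C1-C9 drops to a single bond, C2-C4 drops to a single bond, C9-C8 rises to a double bond and C3-C2 rises to a double bond.

A: As drawn, from left to right, this step is a Cope rearrangement.

B: What shape does the transition state take?

A: The reacting atoms form a ring of six atoms, arranged as a boat.

B: What would one predict from the structures, with no calculation at hand?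

A: The forecaster reasoned that a boat would cost extra energy over a chair. It expected the methyl group on C1 to add slightly to the cost of the new bond. It expected the aryl group on C4 to offset part of that cost. The forecaster judged the ortho fluorine too remote to have a direct effect.

B: And the far end of the path?

A: The forecaster reasoned that trading internal alkenes for terminal ones would cost energy. It expected the lost conjugation between alkene and fluorophenyl ring to be the main contribution. The step should therefore lie uphill of the reactant.

B: How high is the saddle point in the calculation?

A: Unless something else is named, barriers are counted from the reactant at its lowest located minimum and given in electronic energy, in the gas phase, at ωB97M-V/def2-TZVP//B3LYP-D3(BJ)/def2-SVP. The calculation gives a 46.9 kcal/mol barrier in electronic energy above the reactant at its lowest located minimum at ωB97M-V/def2-TZVP//B3LYP-D3(BJ)/def2-SVP in the gas phase. The blind forecast of 36.0 kcal/mol for the barrier in electronic energy above the reactant at its lowest located minimum at ωB97M-V/def2-TZVP//B3LYP-D3(BJ)/def2-SVP in the gas phase came out 10.9 kcal/mol too low.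

B: What comes next?

A: The saddle point then carries a 45.2 kcal/mol barrier in electronic energy with zero-point energy above the reactant at its lowest located minimum at ωB97M-V/def2-TZVP//B3LYP-D3(BJ)/def2-SVP in the gas phase.

B: And enthalpy?

A: The enthalpy of activation is the difference in enthalpy between the saddle point and the reactant, with thermal energy included. For this step it appears as a 44.8 kcal/mol barrier in enthalpy above the reactant at its lowest located minimum at ωB97M-V/def2-TZVP//B3LYP-D3(BJ)/def2-SVP in the gas phase.

B: What does free energy give?

A: The harmonic treatment yields a 46.9 kcal/mol barrier in free energy (harmonic, 1 atm) above the reactant at its lowest located minimum at ωB97M-V/def2-TZVP//B3LYP-D3(BJ)/def2-SVP in the gas phase.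

B: And with the other standard state?

A: There the step faces a 46.9 kcal/mol barrier in free energy (harmonic, 1 M) above the reactant at its lowest located minimum at ωB97M-V/def2-TZVP//B3LYP-D3(BJ)/def2-SVP in the gas phase.

B: Now the low modes.

A: Treating them after Grimme brings a 46.3 kcal/mol barrier in free energy (low modes after Grimme, 1 atm) above the reactant at its lowest located minimum at ωB97M-V/def2-TZVP//B3LYP-D3(BJ)/def2-SVP in the gas phase. With the standard state changed as well, the step has a 46.3 kcal/mol barrier in free energy (low modes after Grimme, 1 M) above the reactant at its lowest located minimum at ωB97M-V/def2-TZVP//B3LYP-D3(BJ)/def2-SVP in the gas phase.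

B: Where does the step lead?

A: The calculation records a reaction energy that comes to 7.0 kcal/mol in electronic energy between the minima at the two ends of the path at B3LYP-D3(BJ)/def2-SVP in the gas phase. It also reports a reaction energy that comes to 4.5 kcal/mol in electronic energy between the minima at the two ends of the path at ωB97M-V/def2-TZVP//B3LYP-D3(BJ)/def2-SVP in the gas phase. The step shows a reaction energy that comes to 4.0 kcal/mol in electronic energy between the reactant and the product, each at its lowest located minimum at ωB97M-V/def2-TZVP//B3LYP-D3(BJ)/def2-SVP in the gas phase. The blind forecast of 5.0 kcal/mol for the reaction energy in electronic energy between the reactant and the product, each at its lowest located minimum at ωB97M-V/def2-TZVP//B3LYP-D3(BJ)/def2-SVP in the gas phase came out 1.0 kcal/mol too high, which counts as a hit.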